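In `COC(=O)c1ccc([S@:2]([CH2:5][CH3:3])=[O:1])cc1>>[CH2:3]=[CH2:5].COC(=O)c1ccc([S:2][OH:1])cc1`, which bonds have to be made and broken? H3-O1 forms, while H3-C3 and C5-S2 break.

The step drawn here, read from left to right, is a sulfoxide syn elimination.

What stands on the left? One molecule, an aryl ethyl sulfoxide. Its benzene ring bears a methyl ester group para to the sulfur. S2 is a stereocentre as drawn, with three partners: the ring, the ethyl chain through C5, and O1, to which it is drawn with a double bond. O1 bears no hydrogen here.

What sits at the two carbons of the chain? C5 is bonded to S2 and C3 and carries two hydrogens. C3 is a methyl carbon, bonded to C5, with three hydrogens, of which H3 is one.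

What stands on the right? Two molecules. One is ethene, made of C3 and C5, each with two hydrogens; C3-C5 rises to a double bond. The other is a sulfenic acid, in which S2 is bonded to the ring and to O1 by single bonds, and O1 bears the former H3.

Where does each atom end up? H3 passes from C3 to O1, and C5 leaves S2.

The geometries come from B3LYP-D3(BJ)/def2-SVP and stay the same at both levels; the energies are electronic, in the gas phase; reaction energies are differences between the separate, relaxed molecules of the two sides.

The reaction energy of this step is 13.5 kcal/mol at B3LYP-D3(BJ)/def2-SVP, 20.1 kcal/mol at ωB97M-V/def2-TZVP: a shift of +6.6 kcal/mol.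

In this class, with 87 steps counted, shifts run from +4.6 kcal/mol to +7.3 kcal/mol in eight cases of ten, with a median of +6.2 kcal/mol; this step, one of those counted, lies inside that span.

Given a further step of the class, add 6.2 kcal/mol to the value at B3LYP-D3(BJ)/def2-SVP, and the result estimates its reaction energy at ωB97M-V/def2-TZVP, give or take 1.6 kcal/mol, that span's farthest reach from its median; such a margin covers the move from one level to the other and says nothing of the error left at the second.

For this step the rule yields 13.5 kcal/mol plus 6.2 kcal/mol, that is 19.7 kcal/mol; at ωB97M-V/def2-TZVP the calculation gives 20.1 kcal/mol; the difference, 0.4 kcal/mol, is inside the margin.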